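`COc1cccc([S@@:3](=[O:9])[S:6][CH3:7])c1`

Which bonds change in this step, between which named atoms, and what barrier does the step have? As drawn, S3 carries an aryl ring with a methoxy group meta to it, the doubly bound O9 and the sulfur S6, and S6 carries the methyl carbon C7, with H7 as one of its three hydrogens: `COc1cccc([S@@:3](=[O:9])[S:6][CH3:7])c1>>COc1cccc([S:3][OH:9])c1.[S:6]=[CH2:7]`. The step drawn here, read from left to right, is a syn elimination of a thiosulfinate over five centres, giving a thiocarbonyl compound and a sulfenic acid. The reactant `COc1cccc([S@@:3](=[O:9])[S:6][CH3:7])c1` is the thiosulfinate, with a stereocentre at S3 as drawn. The products are the sulfenic acid `COc1cccc([S:3][OH:9])c1` and the thiocarbonyl compound `[CH2:7]=[S:6]`. H7 passes from C7 to O9: H7-C7 breaks and H7-O9 forms. S6-S3 breaks as well, and this is the bond that parts the reactant into two molecules. C7-S6 rises to a double bond in the thiocarbonyl compound, where C7 has two hydrogens and S6 has C7 as its sole neighbour. The sulfur-oxygen bond, drawn double in the reactant, is drawn single in the sulfenic acid, where O9 bears the former H7 and S3 has the aryl ring and O9 as its neighbours. The level is B3LYP-D3(BJ)/def2-SVP throughout, and the kind of energy is electronic; every barrier is taken from the reactant at its lowest located minimum; no structure was relaxed in a solvent model: each such model acts on the gas-phase geometries as they are. For this step the calculation gives a barrier of 18.3 kcal/mol in the gas phase and of 19.0 kcal/mol in a conductor-like polarizable continuum model of acetonitrile; that makes a shift of +0.7 kcal/mol. Among the steps counted for the class, 89 in all, a median shift of +0.9 kcal/mol is found, and a span of +0.1 kcal/mol to +1.5 kcal/mol for eight of ten; this step, itself counted, lies within that span. Where a further step of this class comes in, add 0.9 kcal/mol to its barrier in the gas phase to estimate the one in the conductor-like model of acetonitrile, plus or minus 0.8 kcal/mol, the farthest that the span runs from its median; what the margin covers is the shift's spread among the counted steps, not a model's error; the margin of this class is larger than half of its median shift (0.8 kcal/mol against 0.9 kcal/mol): in eight of ten counted steps the barrier shifts the same way, by +0.1 kcal/mol at one end and +1.5 kcal/mol at the other. Taking this step as the case, 18.3 kcal/mol plus 0.9 kcal/mol is 19.2 kcal/mol; the calculation in the conductor-like model of acetonitrile gives 19.0 kcal/mol, so that 0.2 kcal/mol lies between the two, inside the margin; with nothing added the gap would be 0.7 kcal/mol. Oxidised sulfur needs a larger basis than def2-SVP. B3LYP-D3(BJ)/def2-SVP puts this step's gas-phase barrier too low: on the same geometries ωB97M-V/def2-TZVP gives 29.9 kcal/mol.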